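Look at what the structures carry at their reacting atoms, here in `C[N-:7][N+:6]#[C:8]C(F)(F)F.Brc1ccc(C[C:9]#[CH:3])cc1>>C[n:7]1[n:6][c:8](C(F)(F)F)[c:9](Cc2ccc(Br)cc2)[cH:3]1`. In the first molecule N7 bears a methyl group and C8 bears a trifluoromethyl group; in the second, C9 bears a methylene group and C3 bears a hydrogen. The step drawn here, read from left to right, is a 1,3-dipolar cycloaddition of a nitrile imine to an alkyne.

Now take the two sides one molecule at a time. What is the first molecule? It is `C[N-:7][N+:6]#[C:8]C(F)(F)F`, a chain running through N7, N6 and C8, with a formal negative charge on N7, a formal positive charge on N6 and a triple bond between N6 and C8. And its partner? That is `[CH:3]#[C:9]Cc1ccc(Br)cc1`, with a triple bond between C9 and C3 at the end of the chain; its methylene group links C9 to a benzene ring, and a bromine stands para to that link on the benzene ring. What do you get on the right? You get `Cn1cc(Cc2ccc(Br)cc2)c(C(F)(F)F)n1`, a neutral molecule built on a ring of five atoms, two of them nitrogen and three of them carbon.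

Which bonds are new? There are two, C8-C9 and N7-C3. Which are gone? No bond is lost outright, as drawn, and no atom leaves. You will see that C8-N6 and C9-C3 are triple bonds on the left and ring bonds on the right. Read the labels once more and you can place the groups: the trifluoromethyl group and the methylene group stand on neighbouring ring carbons, and the hydrogen-bearing C3 is bonded to the methyl-bearing N7.

Both levels are run on one set of geometries, from B3LYP-D3(BJ)/def2-SVP; each reaction energy is taken between the separate, relaxed molecules of the two sides; all energies are electronic energies in the gas phase. The reaction energy of this step is -110.0 kcal/mol at B3LYP/def2-SVP, -118.1 kcal/mol at B3LYP-D3(BJ)/def2-SVP; that is a shift of -8.1 kcal/mol. Over 384 counted steps of this class, the shift has its median at -7.7 kcal/mol; -9.7 kcal/mol to -5.3 kcal/mol holds eight of ten; this step is among those counted and lies inside that span. As to a further step of the class, its reaction energy at B3LYP/def2-SVP less 7.7 kcal/mol stands for the one at B3LYP-D3(BJ)/def2-SVP, with a margin of 2.4 kcal/mol, as far as that span reaches from the median; it is the shift's spread that the margin measures: how near either level comes to the true value is another matter. Worked on this step, -110.0 kcal/mol less 7.7 kcal/mol makes -117.7 kcal/mol; the value computed at B3LYP-D3(BJ)/def2-SVP is -118.1 kcal/mol, 0.4 kcal/mol away, inside the margin.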